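Methoxycarbonyl member: `COC(=O)[CH:1]=[N+:7]=[N-:2].c1coc([C:8]#[CH:6])n1>>COC(=O)[C@H:1]1[N:7]=[N:2][C:8](c2ncco2)=[CH:6]1`

Dimethylcarbamoyl member: `CN(C)C(=O)[CH:1]=[N+:7]=[N-:2].c1coc([C:8]#[CH:6])n1>>CN(C)C(=O)[C@@H:1]1[N:7]=[N:2][C:8](c2ncco2)=[CH:6]1`

The pair shown is made of two reactions of a single class: from left to right as drawn, a 1,3-dipolar cycloaddition of a diazo compound to an alkyne each time.

Same in both: the alkyne on the left-hand side, C8 triple-bonded to C6, with a hydrogen on C6 and an oxazole ring on C8, joined through the ring carbon between its oxygen and its nitrogen. Same too is the diazo chain beside it: C1 double-bonded to N7, N7 double-bonded to N2, formal plus on N7, formal minus on N2. C1 holds one hydrogen and the group that varies. On the right-hand side of each reaction stands one molecule, a five-membered ring running C1, N7, N2, C8, C6 and back to C1, with no formal charges. Two bonds are new: C1-C6 forms and N2-C8 forms. No bond is gone outright, but C1-N7 drops to a single bond, and C6-C8, triple on the left, is a double bond on the right. Now the group that changes. In the methoxycarbonyl member, C1 carries a carbonyl carbon bearing a methoxy group; in the dimethylcarbamoyl member, that carbonyl carbon bears a dimethylamino group. On the left the group sits on the diazo carbon, on the right on the ring carbon C1: on each side, directly on an atom whose bonds change. The methoxy oxygen or the dimethylamino nitrogen stands two bonds from C1.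

The four reaction energies are electronic energies, computed at B3LYP-D3(BJ)/def2-SVP; reactants and products keep their gas-phase structures, and the solvent model is applied to these in a single-point calculation; a difference of 1.0 kcal/mol or less is too close to call; above that, the lower reaction energy is the more negative or less positive one; for both members the reaction energy is taken between the separate, relaxed molecules of the two sides, right-hand side less left-hand side.

The methoxycarbonyl member has a reaction energy of -47.4 kcal/mol in the gas phase, the dimethylcarbamoyl member one of -51.3 kcal/mol: the dimethylcarbamoyl member is lower in reaction energy by 3.9 kcal/mol.

In a conductor-like polarizable continuum model of toluene, -47.6 kcal/mol is computed as the reaction energy of the methoxycarbonyl member, -50.9 kcal/mol as that of the dimethylcarbamoyl member; the two differ by 3.3 kcal/mol, with the dimethylcarbamoyl member the lower.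

The difference, the dimethylcarbamoyl member's reaction energy less the methoxycarbonyl member's, is what a formal exchange would cost or give: the dimethylcarbamoyl member's reaction forwards together with the methoxycarbonyl member's backwards.

The methoxycarbonyl member's reaction energy shifts by -0.2 kcal/mol between the gas phase and the conductor-like model of toluene; the dimethylcarbamoyl member's shifts by +0.4 kcal/mol; the difference between the two changes by 0.6 kcal/mol, from -3.9 kcal/mol to -3.3 kcal/mol.

For 329 pairs from 315 reactions of the class, the median sizes are 0.5 kcal/mol for the shift of a reaction energy and 0.3 kcal/mol for the change of a difference; in eight pairs out of ten the change stays at 0.8 kcal/mol or less; 261 pairs can be ranked in the gas phase, and in the conductor-like model of toluene the ranking is unchanged in 241, reversed in none and lost, as too close, in 20; this pair is part of that count.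

On a further pair from this class, carry the difference in the gas phase over unchanged; eight times out of ten the difference in the conductor-like model of toluene lies within 0.8 kcal/mol of that; the lower member stays the lower in 241 of 261 pairs that can be ranked; single reaction energies are shifted more, but less than twice as much: 0.5 kcal/mol against 0.3 kcal/mol in the median; the accuracy of the continuum model is not what these counts test.

For this pair the rule is off by 0.6 kcal/mol, a miss within the 0.8 kcal/mol that covers eight pairs in ten; and the dimethylcarbamoyl member keeps the lower reaction energy from the gas phase to the conductor-like model of toluene.

How often such an estimate holds was counted on some computed cases of the class; for further cases it may hold less often.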